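Two bonds have to be made in `C1CC1[N+:5](=[CH2:9])[O-:3].C[C:2]#[C:7]C1CCC1>>C[C:2]1=[C:7](C2CCC2)[CH2:9][N:5](C2CC2)[O:3]1`: C9-C7 and O3-C2. C9-N5 drops to a single bond, and the triple bond C7-C2 ends as a double bond. The atoms C2, C7, C9, N5 and O3 end up in a ring of five atoms. As drawn, from left to right, this step is a 1,3-dipolar cycloaddition of a nitrone to an alkyne.

How high is the barrier of this step? In which kind of energy is it quoted, and from which starting point is it counted? Unless the sentence names something else, read every energy as electronic energy at ωB97M-V/def2-TZVP on geometries from B3LYP-D3(BJ)/def2-SVP in the gas phase and every barrier as measured from the separated molecules. The calculation gives the step a 14.6 kcal/mol barrier at ωB97M-V/def2-TZVP//B3LYP-D3(BJ)/def2-SVP in the gas phase, in electronic energy, above the separated molecules.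

Next come the kinds of energy, one after another. With the zero-point term, the step has a 15.6 kcal/mol barrier at ωB97M-V/def2-TZVP//B3LYP-D3(BJ)/def2-SVP in the gas phase, in electronic energy with zero-point energy, above the separated molecules. The enthalpy of activation is the enthalpy of the transition state minus that of the starting point at the same temperature and pressure. As an enthalpy, the step has a 15.2 kcal/mol barrier at ωB97M-V/def2-TZVP//B3LYP-D3(BJ)/def2-SVP in the gas phase, in enthalpy, above the separated molecules. Free energy comes next, and the harmonic treatment gives a 28.5 kcal/mol barrier at ωB97M-V/def2-TZVP//B3LYP-D3(BJ)/def2-SVP in the gas phase, in free energy (harmonic, 1 atm), above the separated molecules. Seen as a shift, going from electronic energy to free energy (harmonic, 1 atm) at B3LYP-D3(BJ)/def2-SVP in the gas phase raises the barrier, counted from the separated molecules, by 13.9 kcal/mol. The treatment of the low modes then leads to a 29.2 kcal/mol barrier at ωB97M-V/def2-TZVP//B3LYP-D3(BJ)/def2-SVP in the gas phase, in free energy (low modes after Grimme, 1 atm), above the separated molecules. The standard state is the remaining choice. With the new standard state, the harmonic treatment gives a 26.6 kcal/mol barrier at ωB97M-V/def2-TZVP//B3LYP-D3(BJ)/def2-SVP in the gas phase, in free energy (harmonic, 1 M), above the separated molecules. The low-mode treatment gives a 27.3 kcal/mol barrier at ωB97M-V/def2-TZVP//B3LYP-D3(BJ)/def2-SVP in the gas phase, in free energy (low modes after Grimme, 1 M), above the separated molecules.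

Where does the count begin? Two partners offer two starting points: the separated molecules and the complex that they form. From the complex, the computed step has a 20.0 kcal/mol barrier at ωB97M-V/def2-TZVP//B3LYP-D3(BJ)/def2-SVP in the gas phase, in electronic energy, above the complex of the two partners. In free energy with the low-mode treatment, the same saddle point has a 22.1 kcal/mol barrier at ωB97M-V/def2-TZVP//B3LYP-D3(BJ)/def2-SVP in the gas phase, in free energy (low modes after Grimme, 1 atm), above the complex of the two partners. How far apart do the two starting points lie? Counted from the complex of the two partners the barrier in electronic energy at B3LYP-D3(BJ)/def2-SVP in the gas phase is 7.2 kcal/mol higher than counted from the separated molecules. One caution: in a basis of this size each partner borrows the other's basis functions once the two are close, which lowers the complex and the transition state by a few kcal/mol against the separated molecules (basis-set superposition).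

The path then runs on to the ring. The reaction has a -41.4 kcal/mol reaction energy at ωB97M-V/def2-TZVP//B3LYP-D3(BJ)/def2-SVP in the gas phase, in electronic energy, between the minima at the two ends of the path. The step also has a -37.6 kcal/mol reaction energy at B3LYP-D3(BJ)/def2-SVP in the gas phase, in electronic energy, between the minima at the two ends of the path.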